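`CC(C)[C+]([CH:5]=[CH2:2])[CH:9]=[CH2:7]>>CC(C)C1=[CH:9][CH2:7][CH2:2][CH+:5]1`

`c1cc([C+]([CH:5]=[CH2:2])[CH:9]=[CH2:7])co1>>c1cc(C2=[CH:9][CH2:7][CH2:2][CH+:5]2)co1`

Taken from left to right as drawn, each of the two reactions is a 4 pi electrocyclic ring closure of a pentadienyl cation.

One group is swapped between the two structures: the isopropyl member carries an isopropyl group at the position where the 3-furyl member carries a 3-furyl ring. On the left-hand side of both members stands an open-chain cation. Its unlabelled central carbon bears the formal positive charge and holds the group and two vinyl arms, with C5 double-bonded to C2 and C9 double-bonded to C7. The right-hand side of both members is a five-membered carbon ring. Going round it, the atoms are the group-bearing carbon, C9, C7, C2 and C5. The new bond is C2-C7, and it closes the ring. C2-C5 drops to a single bond, and C9-C7 drops to a single bond. The group-bearing carbon now has its double bond to C9, and the formal positive charge stands on C5. The group is attached to the charged carbon on the left-hand side and to the ring carbon double-bonded to C9 on the right-hand side. These are the same atom, next to C5 and C9. C2 and C7, the atoms of the bond that forms, lie further off.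

Two reaction energies within 1.0 kcal/mol of each other are too close to call; otherwise the more negative one is named as the lower; the same structures, those optimised in the gas phase, are used in both media; a reaction energy is, for both members, the difference between the reactant and the product, each at its lowest located minimum, left-hand side subtracted from right-hand side; the reaction energies compared are electronic ones, from the single level B3LYP-D3(BJ)/def2-SVP.

The isopropyl member's reaction energy in the gas phase amounts to -18.1 kcal/mol, the 3-furyl member's to -7.4 kcal/mol: a difference of 10.7 kcal/mol, and the isopropyl member lies lower.

Taken in a conductor-like polarizable continuum model of toluene, the reaction energy is -19.6 kcal/mol in the isopropyl member's case and -10.3 kcal/mol in the 3-furyl member's; the difference comes to 9.3 kcal/mol, and the lower value belongs to the isopropyl member.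

The difference, the 3-furyl member's reaction energy less the isopropyl member's, is what a formal exchange would cost or give: the 3-furyl member's reaction forwards together with the isopropyl member's backwards.

The isopropyl member's reaction energy shifts by -1.5 kcal/mol between the gas phase and the conductor-like model of toluene; the 3-furyl member's shifts by -2.9 kcal/mol; that takes the difference from +10.7 kcal/mol to +9.3 kcal/mol: a change of 1.4 kcal/mol.

In this class, where 46 pairs of 33 reactions are counted, 1.1 kcal/mol is the median size of a difference's change, 2.6 kcal/mol that of a reaction energy's shift; in eight pairs out of ten the change is 2.0 kcal/mol or less; for the 44 pairs that can be ranked in the gas phase, the ranking in the conductor-like model of toluene is the same in 43, reversed in none and too close to call in 1; this pair is one of the pairs counted for the class.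

Given a further pair from this class, the difference in the conductor-like model of toluene can be put equal to the one in the gas phase, a rule that is off by 2.0 kcal/mol or less eight times out of ten; of the 44 ranked pairs the ranking survives in 43; a difference changes by 1.1 kcal/mol in the median, a reaction energy on its own shifts by 2.6 kcal/mol: at least twice as much; what is measured is the change of medium, not the error of the continuum model.

The rule, applied to this pair, misses by 1.4 kcal/mol, within the 2.0 kcal/mol allowed; and the isopropyl member keeps the lower reaction energy from the gas phase to the conductor-like model of toluene.

How often such an estimate holds was counted on some computed cases of the class; for further cases it may hold less often.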